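`C[C:7](=[O:3])[CH2:9][B:6](c1cccnc1)c1cccnc1`

A methyl group and the methylene carbon C9 sit on the carbonyl carbon C7 of `C[C:7](=[O:3])[CH2:9][B:6](c1cccnc1)c1cccnc1`, and O3 is joined to C7 by a double bond. C9 carries two hydrogens and the boron atom B6, and B6 also carries two pyridine rings, each attached through a ring carbon meta to the ring nitrogen. The product as drawn is `C[C:7]([O:3][B:6](c1cccnc1)c1cccnc1)=[CH2:9]`. The step drawn here, read from left to right, is a 1,3-shift of boron from carbon to oxygen in an alpha-boryl ketone.

The two structures are isomers: no atom enters or leaves, and no atom on either side carries a formal charge. In the reactant, boron has three neighbours, namely C9 and the two ring carbons, and O3 has C7 as its single neighbour. The reacting atoms form an open chain, with B6 and O3 at its two ends and C9 and C7 between them. Both pyridine rings are drawn alike, and neither ring nitrogen is bonded to boron.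

Four bonds of this chain change in the one step drawn. B6-O3 forms, and B6-C9 breaks. C9-C7 rises to a double bond. C7-O3 drops to a single bond. The methyl group stays on C7, and the two pyridine rings stay on B6.

New in the product are the boron-oxygen bond and the carbon-carbon double bond. Boron again has three neighbours, now O3 and the two ring carbons; O3 bears boron and C7; C7 bears O3, the methyl group and the doubly bonded C9; and C9 is a methylene end with its two hydrogens.

B3LYP-D3(BJ)/def2-SVP, gas phase, for energies, geometries and harmonic frequencies alike; in this class one molecule passes through the saddle point, and both barriers count from the reactant at its lowest located minimum. Zero-point energy is what a molecule's vibrations keep at absolute zero; a barrier takes in its change from starting point to saddle point. 11.7 kcal/mol in electronic energy, 10.3 kcal/mol with zero-point energy: a correction of -1.4 kcal/mol. Four in five of 59 counted reactions of the class show a correction from -2.0 kcal/mol to -0.1 kcal/mol, median -0.8 kcal/mol. Taking 0.8 kcal/mol off the electronic barrier of each of these reactions gave the one with zero-point energy to within 1.2 kcal/mol in at least four cases in five: the margin to keep. 11.7 kcal/mol less 0.8 kcal/mol leaves 10.9 kcal/mol; computed: 10.3 kcal/mol; the gap, 0.6 kcal/mol, lies inside the margin.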